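`COC(=O)[N:5]=[N+:2]=[N-:4].C[C:7]#[C:6]C1CCCC1`

Two bonds have to be made, N5-C6 and N4-C7, and we draw no bond as broken: the step on the board is `COC(=O)[N:5]=[N+:2]=[N-:4].C[C:7]#[C:6]C1CCCC1>>COC(=O)[n:5]1[n:2][n:4][c:7](C)[c:6]1C1CCCC1`. As drawn, from left to right, this step is a 1,3-dipolar cycloaddition of an azide to an alkyne. Let us go through the labels slowly. On the left, N5 carries the ester group and is bonded to N2, and N2 is bonded to the end nitrogen, N4. In the other molecule, C6 and C7 are joined by a triple bond; C6 bears the cyclopentyl ring and C7 bears the methyl group. On the right, N5, N2, N4, C7 and C6 make up a five-membered ring, with each of those three groups on the atom where it began.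

We have one saddle point between these two sides, and the saddle point and the minima on both sides are optimised at B3LYP-D3(BJ)/def2-SVP. Every other level we take up today is a single point on those structures. How high is the saddle point above the two separated molecules? How far does that number differ from level to level, and what does each level give for the reaction energy?

Energies are given in electronic energy at B3LYP-D3(BJ)/def2-SVP in the gas phase and a barrier is counted from the separated molecules, unless something else is named. We begin with the geometry's own level, and the first line on the board holds a 12.6 kcal/mol barrier above the separated molecules, in electronic energy at B3LYP-D3(BJ)/def2-SVP in the gas phase. Beside it we write a reaction energy that comes to -65.9 kcal/mol between the separate, relaxed molecules of the two sides, in electronic energy at B3LYP-D3(BJ)/def2-SVP in the gas phase.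

Now we take the other levels, one functional after another, one basis set after another. We keep the functional and change the basis set, and the next line holds a 16.6 kcal/mol barrier above the separated molecules, in electronic energy at B3LYP-D3(BJ)/def2-TZVP//B3LYP-D3(BJ)/def2-SVP in the gas phase. For the whole step we write a reaction energy that comes to -57.2 kcal/mol between the separate, relaxed molecules of the two sides, in electronic energy at B3LYP-D3(BJ)/def2-TZVP//B3LYP-D3(BJ)/def2-SVP in the gas phase. In electronic energy in the gas phase, the change from B3LYP-D3(BJ)/def2-SVP to B3LYP-D3(BJ)/def2-TZVP//B3LYP-D3(BJ)/def2-SVP raises the barrier, counted from the separated molecules, by 4.0 kcal/mol.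

Now we change the functional and return to the basis set of the geometry. This line holds a 13.4 kcal/mol barrier above the separated molecules, in electronic energy at PBE0-D3(BJ)/def2-SVP//B3LYP-D3(BJ)/def2-SVP in the gas phase. Its companion is a reaction energy that comes to -74.2 kcal/mol between the separate, relaxed molecules of the two sides, in electronic energy at PBE0-D3(BJ)/def2-SVP//B3LYP-D3(BJ)/def2-SVP in the gas phase. In electronic energy in the gas phase, the change from B3LYP-D3(BJ)/def2-SVP to PBE0-D3(BJ)/def2-SVP//B3LYP-D3(BJ)/def2-SVP moves the barrier, counted from the separated molecules, by 0.8 kcal/mol: the two values count as about the same.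

We stay with that functional and change the basis set once again. Here the board gets a 16.8 kcal/mol barrier above the separated molecules, in electronic energy at PBE0-D3(BJ)/def2-TZVP//B3LYP-D3(BJ)/def2-SVP in the gas phase. Next to it goes a reaction energy that comes to -67.3 kcal/mol between the separate, relaxed molecules of the two sides, in electronic energy at PBE0-D3(BJ)/def2-TZVP//B3LYP-D3(BJ)/def2-SVP in the gas phase. In electronic energy in the gas phase, the change from B3LYP-D3(BJ)/def2-SVP to PBE0-D3(BJ)/def2-TZVP//B3LYP-D3(BJ)/def2-SVP raises the barrier, counted from the separated molecules, by 4.2 kcal/mol.

One level remains, with a functional and a basis set of its own. Its line holds a 19.4 kcal/mol barrier above the separated molecules, in electronic energy at ωB97X-D/6-311+G(d,p)//B3LYP-D3(BJ)/def2-SVP in the gas phase. For the whole step it has a reaction energy that comes to -66.0 kcal/mol between the separate, relaxed molecules of the two sides, in electronic energy at ωB97X-D/6-311+G(d,p)//B3LYP-D3(BJ)/def2-SVP in the gas phase. In electronic energy in the gas phase, the change from B3LYP-D3(BJ)/def2-SVP to ωB97X-D/6-311+G(d,p)//B3LYP-D3(BJ)/def2-SVP raises the barrier, counted from the separated molecules, by 6.8 kcal/mol.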